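This account begins at the reactant end of the path, before any bond has started to change. The step runs `O=[C:2]=[CH:4]/[CH:8]=[C:6](/c1ccco1)[CH:1]=[CH2:3]>>O=[C:2]1[CH2:3][CH:1]=[C:6](c2ccco2)[CH:8]=[CH:4]1`. The step drawn here, read from left to right, is a six-electron ring closure of a dienylketene to a cyclohexa-2,4-dienone.

Reading along the reactant from its oxygen, the chain passes through the ketene carbon C2, then C4, C8, C6 and C1, and ends at the methylene carbon C3. C2 is double-bonded to the oxygen and also to C4. C4 is joined to C8 by a single bond, C8 to C6 by a double bond, C6 to C1 by a single bond, and C1 to C3 by a double bond. The chain therefore holds three carbon-carbon double bonds, C2-C4, C8-C6 and C1-C3, alternating with the two single bonds C4-C8 and C6-C1.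

C4, C8 and C1 each carry one hydrogen, C3 carries two, and C2 and C6 carry none. Apart from the ketene oxygen, the one substituent on this six-carbon chain is a furyl group, attached to C6 through the ring carbon next to the furan oxygen. It stands two bonds away from C3 and three bonds away from C2. Across the C8-C6 double bond, as drawn, C4 and C1 stand on the same side, and the furyl group stands opposite C4.

Between the two ends of the path, one bond forms: C2-C3 joins the ketene carbon to the methylene end and closes the ring. None of the bonds breaks, and five others change order. C4-C8 rises to a double bond. C6-C1 rises to a double bond as well. C2-C4 drops to a single bond, C8-C6 drops to a single bond, and C1-C3 drops to a single bond. The drawn ends give the bonds that change and the groups that sit beside them; how far each change has gone at any point between the ends they leave open.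

The product holds one carbocyclic ring of six atoms beside the furyl ring. That ring runs C2, C3, C1, C6, C8, C4 and back to C2. The carbon-oxygen double bond stands on C2 at both ends, C3 is now a methylene group in the ring, and the furyl group remains on C6.

Counted from the minimum at the reactant end of the path, the energies are electronic, at B3LYP-D3(BJ)/def2-SVP in the gas phase; how far a bond has come is measured by the share made of its change in Wiberg bond order from end to end of the path. 7.0 kcal/mol is the barrier, -27.4 kcal/mol the reaction energy. The saddle point in numbers: C2-C3 2.19 Å (bond order 0.29). There the forming bond has come 28% of its way; in its class, 94 steps computed alike, the median is 28% and eight of ten lie between 25% and 29%: this step lies at that median. Cut in two at their median reaction energy, -28.2 kcal/mol, these steps stand so: the more downhill half has its saddle points at a median of 27%, the other half at 28%: within a point of each other: in this class the two halves do not part; this step is of the less downhill half. Over 87 classes computed alike the classes' saddle points lie at a median of 27% in the most downhill third of the classes, by their median reaction energies (-107.9 kcal/mol to -31.5 kcal/mol), of 39% in the middle third and of 51% in the third at the uphill end (-9.5 kcal/mol to +39.7 kcal/mol); this step's class, at -28.2 kcal/mol, stands in the middle third; for related steps textbooks know this direction, the more downhill the earlier the saddle point, as the Hammond postulate. Eight of ten or more of the steps of this step's class keep within 3 points of its median; allow for as much on a next step of the class.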